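Look closely at the groups around the reacting atoms in `c1(OC)cc([C@@H]2[C@@H](CO)c3cc(cc(c3O2)O)[C@@H:8]2[C@H:9](C(c3c(O)cc(cc3O2)O)=O)[O:5][C:2](=[O:1])C)ccc1O>>c1c2o[c:8]([cH:9]c(=O)c2c(cc1O)O)-c1cc(c2O[C@@H]([C@H](c2c1)CO)c1cc(OC)c(cc1)O)O.[C:2]([OH:1])(=[O:5])C`. C8 carries H8, a ring oxygen and an aryl ring. Its neighbour C9 carries O5 of an acetate group and is joined to the ring ketone. O5 is bonded to C2, and C2 bears the carbonyl oxygen O1 and a methyl group.

In kind, the step is a loss of acetic acid from an acetate.

Which bonds must change? O1-H8 forms, while C9-O5 and C8-H8 break. In the drawn product, C2-O1 becomes a single bond and O5-C2 becomes double.

What would you expect from the structures alone? The forecaster pictured O1 taking H8 from C8 as the C9-O5 bond breaks. The forecaster reasoned that the ketone on C9 would disfavour positive charge at that carbon, and that this would push the barrier up. It reasoned that the benzylic H8 would pull the barrier down, helped by the ring oxygen and aryl group on C8. It argued that conjugation of the forming double bond with the ketone would pull the same way. The forecaster expected these effects to nearly cancel.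

And the proton? The forecaster reasoned that a poorly stabilised cation at C9 would make the transition state rely on proton transfer. It thought O1 would be a strong base at that point. It expected H8 to lie roughly between C8 and O1 and slightly nearer O1.

Now lay the calculated pictures side by side. The reactant has C8-H8 of length 1.09 Å at the path's start and C9-O5 at 1.43 Å at the path's reactant end. The acetic acid product has O1-H8 measuring 0.97 Å at the product end of the path. The saddle point shows lengths of 1.30 Å for O1-H8 and 1.92 Å for C9-O5 and 1.31 Å for C8-H8 in the transition structure.

The guess of 1.27 Å for O1-H8 ended up 0.03 Å too short. The guess of 1.32 Å for C8-H8 proved 0.01 Å too long.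

Now turn to the bonding. GFN2-xTB yielded the bond orders, of Wiberg's kind. Around H8 the saddle point has a C8-H8 bond order of 0.42 in the transition structure and an O1-H8 bond order of 0.37. At the acetate group you find a C9-O5 bond order of 0.37, a C2-O1 bond order of 1.42 and an O5-C2 bond order of 1.46. Between the two ring carbons you read a C8-C9 bond order of 1.26.

How large is the barrier, then? The scale is gas-phase electronic energy, from the reactant-side minimum. The origin of both geometries and energies is OrbMol v2, a neural network potential. The potential aims to copy ωB97M-V/def2-TZVPD. The electronic energies were corrected by a small network taught on like steps at the potential's target DFT level. The calculation gives this step a barrier that comes to 52.5 kcal/mol. The blind guess of 44.0 kcal/mol for the barrier came out 8.5 kcal/mol too low. A single starting conformer lies behind the barrier.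

And where does the step finish? The products lie at a -9.3 kcal/mol reaction energy, from one end of the path to the other, the products lying together as one complex. Electronic energies contain no zero-point energy, and a hydrogen moves in this step.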